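The step as drawn is `[CH2:6]=[CH2:3].COc1ccc([C:1](=[O:7])[O:9][OH:8])cc1>>[CH2:6]1[CH2:3][O:8]1.COc1ccc([C:1]([OH:7])=[O:9])cc1`. C6 and C3 are the two ends of a double bond, and each carries two hydrogens and no other group. On the other partner, C1 sits on a benzene ring that bears a methoxy group. C1 holds two oxygens: O7 by a double bond and O9 by a single bond. O9 is joined to O8, and O8 carries H8. On the right-hand side O8 bridges C6 and C3, the C6-C3 bond is now single, O7 is single-bonded to C1 and carries the former H8, and O9 is double-bonded to C1. Three bonds form and two break: C6-O8, C3-O8 and H8-O7 form, while O8-H8 and O8-O9 break. The step drawn here, read from left to right, is an epoxidation of an alkene by a peracid (the Prilezhaev reaction).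

The forecaster reasoned that the methoxy group would make O8 slightly less electrophilic and that the alkene would bring no activation of its own. It reasoned from this to a figure for the barrier. The forecaster argued that the alkene would have to approach O8 and pull on it before the peroxide bond lengthened much. C6-O8 would then change before O8-O9. The transition state should be central, with partial bonds from O8 to C6 and C3 and a stretched O8-O9 not yet broken. The forecaster pictured one saddle with no intermediate. The path should then run in one stage.

Now the calculation: here the level is B3LYP-D3(BJ)/def2-SVP in the gas phase, energies are told in electronic energy and a barrier is measured from the complex of the two partners, save where something else is named. Bond orders are Wiberg bond orders in the IAO basis.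

Where do C6-O8, C3-O8 and O8-O9 stand on the way up? 25% of the way along the stretch of the path in which the bonds change, the electronic energy at B3LYP-D3(BJ)/def2-SVP in the gas phase lies 16.0 kcal/mol above the complex of the two partners; C6-O8 measures 2.25 Å (bond order 0.15), C3-O8 measures 2.24 Å (0.15), H8-O7 measures 1.63 Å (0.14), O8-H8 measures 1.00 Å (0.72), O8-O9 measures 1.64 Å (0.77).

And where is the top? The transition state is reached at 48% of the stretch of the path in which the bonds change. As to the balance of the bonds there, the blind forecast that the transition state would be central does not hold: at the transition state the several forming and breaking bonds stand, on average, at 31% of their change in bond order; under 40% counts as early and over 60% as late, so it is early; the per cent of the stretch measures something else, the place on the way.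

How high is that top? The calculation gives a 29.1 kcal/mol barrier at ωB97M-V/def2-TZVP//B3LYP-D3(BJ)/def2-SVP in the gas phase, in electronic energy, above the complex of the two partners. Beside it stands the path's own figure, a 20.6 kcal/mol barrier at B3LYP-D3(BJ)/def2-SVP in the gas phase, in electronic energy, above the complex of the two partners. The blind forecast of 18.0 kcal/mol for the barrier in electronic energy above the complex of the two partners at B3LYP-D3(BJ)/def2-SVP in the gas phase was 2.6 kcal/mol too low.

Do C3-O8 and C6-O8 really move as a pair? Along the path C3-O8 and C6-O8 change together. Do H8-O7 and O8-H8 do the same? Along the path H8-O7 and O8-H8 change together. And O8-H8 against O8-O9? Along the path O8-H8 lags behind O8-O9. On the sequence of the carbon-oxygen and peroxide bonds, the blind forecast that C6-O8 would change before O8-O9 along the path is one that the printed bond orders lean against: they put O8-O9 ahead, though the lead is not wide enough on every measure for a firm call. The forecast that the path would run in one stage holds: the path has a single stage.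

Which oxygen holds H8 on the far side of the top, and what is left of O8-O9? 98% of the way along the stretch of the path in which the bonds change, the electronic energy at B3LYP-D3(BJ)/def2-SVP in the gas phase lies 21.4 kcal/mol below the complex of the two partners; C6-O8 measures 1.62 Å (bond order 0.87), C3-O8 measures 1.62 Å (0.87), H8-O7 measures 1.01 Å (0.68), O8-H8 measures 1.55 Å (0.18), O8-O9 measures 2.23 Å (0.04). From the point at 98% of that stretch the energy has 36.1 kcal/mol yet to fall to the minimum at the product end of the path. The calculation gives a -57.5 kcal/mol reaction energy at B3LYP-D3(BJ)/def2-SVP in the gas phase, in electronic energy, between the minima at the two ends of the path.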